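`CC(C)[C:2]#[N+:6][O-:5].CC[C:4]#[C:8]C>>CC[c:4]1[c:2](C(C)C)[n:6][o:5][c:8]1C`

`C[C:2]#[N+:6][O-:5].CC[C:4]#[C:8]C>>CC[c:4]1[c:2](C)[n:6][o:5][c:8]1C`

Each of the two reactions drawn here, read from left to right, is a 1,3-dipolar cycloaddition of a nitrile oxide to an alkyne.

The single change: the isopropyl member has an isopropyl group on C2 of the nitrile oxide, and the methyl member has a methyl group on that atom. Everything else in the two drawings is the same. The nitrile oxide is a chain of three atoms, C2, N6 and O5, with a triple bond C2-N6, a formal positive charge on N6 and a formal negative charge on O5. The partner in both members is an alkyne of five carbons: C4 and C8 share the triple bond, C4 carries an ethyl group and C8 a methyl group.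

In each member two bonds form, C2-C4 and O5-C8, and no bond breaks as drawn. The triple bonds C2-N6 and C4-C8 become ring bonds of the product, and the formal charges on N6 and O5 are gone. The varied group therefore sits on a reacting atom itself: C2 is one end of the new C2-C4 bond. Each product is an isoxazole, a ring of five atoms in the sequence C2, N6, O5, C8, C4.

Either member's barrier starts from the separated molecules; gaps of 1.0 kcal/mol or less are left uncalled; every barrier below is computed at B3LYP-D3(BJ)/def2-SVP in the gas phase; both kinds of energy are computed on one set of geometries, optimised at B3LYP-D3(BJ)/def2-SVP, with the harmonic frequencies from there; 298.15 K and 1 atm, ideal gas, are the conditions of the free energies; at the saddle point the two molecules move as one: of two molecules' translation and rotation only one molecule's is left, and the free energy counts that loss where the electronic energy does not.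

In electronic energy the barrier is 12.1 kcal/mol for the isopropyl member and 13.1 kcal/mol for the methyl member; the gap, 1.0 kcal/mol, is too close to call.

In free energy, the isopropyl member has a barrier of 27.7 kcal/mol and the methyl member one of 26.2 kcal/mol: the methyl member has the lower barrier, by 1.5 kcal/mol.

With the change of the kind of energy the isopropyl member's barrier moves by +15.6 kcal/mol and the methyl member's by +13.1 kcal/mol; the methyl member's barrier less the isopropyl member's makes a gap of +1.0 kcal/mol before the change and of -1.5 kcal/mol after, a move of 2.5 kcal/mol.

Over 182 counted pairs, made of 139 reactions of this class, by size, the median move is 12.2 kcal/mol for a barrier and 0.6 kcal/mol for a gap, and eight gaps of ten move by 1.2 kcal/mol or less; among the 99 pairs with a called gap in electronic energy the order is the same in free energy for 81, the other way round for 1 and too close to call for 17; this pair is among those counted.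

For a further pair of this class, take the gap in electronic energy as the estimate of the gap in free energy, usually to within 1.2 kcal/mol; against a gap's 0.6 kcal/mol, a barrier's own median move is 12.2 kcal/mol: twice as much or more; none of these numbers says how accurate the harmonic treatment is.

With 2.5 kcal/mol, the move of this pair's gap lies beyond the allowance of 1.2 kcal/mol; in electronic energy the two are too close to call; in free energy the methyl member has the lower barrier.

How often such an estimate holds was counted on some computed cases of the class; for further cases it may hold less often.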